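Question: the two reactants `C[C:6](C)=[CH:7]N` and `C=[C:5](C)[NH:1]N` can add to one another in two orientations; which bonds change in each channel, what does each transition state look like, and how do the barriers compare?

The fork lies in the way the two partners are matched. In both channels the bond N1-C5 of the hydrazine-bearing alkene breaks, and its two fragments add to the two carbons of the double bond C6-C7 in the enamine. C6 carries two methyl groups; C7 carries one hydrogen and the amino group. In both channels the bond C6-C7 drops to a single bond. In both, the reacting atoms N1, C5, C6 and C7 form a ring of four atoms at the transition state, and the product side is one molecule.

In channel 2, written `C[C:6](C)=[CH:7]N.C=[C:5](C)[NH:1]N>>C=[C:5](C)[C@@H:7](N)[C:6](C)(C)[NH:1]N`, C5-C7 forms and N1-C6 forms. The isopropenyl carbon C5 is then attached to the carbon that bears the amino group, and the hydrazine nitrogen N1 to the dimethyl-substituted carbon, which gives `C=C(C)[C@@H](N)C(C)(C)NN`. In channel 1, written `C[C:6](C)=[CH:7]N.C=[C:5](C)[NH:1]N>>C=[C:5](C)[C:6](C)(C)[C@H:7](N)[NH:1]N`, the match is turned round: C5-C6 forms and N1-C7 forms. The product is `C=[C:5](C)[C:6](C)(C)[C@H:7](N)[NH:1]N`, in which C7 holds both the amino group and the hydrazine nitrogen.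

Three things are open. How long are the changing bonds at each saddle point? Which of them has made the greater share of its change there? How high does each saddle point stand, and is there a gap between the two?

Channel 2 is taken up before channel 1. Its optimised saddle point shows lengths of 1.97 Å for C5-C7 and 1.85 Å for N1-C6 and 1.52 Å for N1-C5 at the transition state of channel 2. For any word on the state of a bond a definition is needed: bond orders are Wiberg bond orders in the IAO basis, at B3LYP-D3(BJ)/def2-SVP on the data set's geometries. On the two new bonds: C5-C7 has made 50% of its change in bond order at the transition state of channel 2, and N1-C6 has made 54% of its change in bond order. Set side by side, at the transition state of channel 2, N1-C6 and C5-C7 are about equally far along. What of the bond that breaks? Here at the transition state of channel 2, N1-C5 is less advanced than C5-C7, and at the transition state of channel 2, N1-C5 is less advanced than N1-C6. In distances, N1-C5 at the transition state of channel 2, 1.52 Å, is shorter than N1-C6, 1.85 Å.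

Now channel 1. The four-atom ring there has lengths of 1.71 Å for C5-C6 and 1.98 Å for N1-C7 and 1.55 Å for N1-C5 at the transition state of channel 1. On the two new bonds: C5-C6 has made 76% of its change in bond order, and N1-C7 has made 44% of its change in bond order. The comparison of the pair is this: C5-C6 is further along than N1-C7 at the transition state of channel 1. For the bond that breaks, C5-C6 is further along than N1-C5 at the transition state of channel 1, and at the transition state of channel 1, N1-C5 is less advanced than N1-C7. In distances, N1-C5 at the transition state of channel 1, 1.55 Å, is shorter than N1-C7, 1.98 Å.

What do the two saddle points share? In the calculation, the two channels are about the same in the N1-C5 distance and the share of its change in bond order that N1-C5 has made, all at the transition state. On where each stands between its two sides, the transition state is central in both channels. What sets them apart is thus found in the two new bonds, as given above for each channel.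

The energies come next, and their convention must be fixed: what follows is electronic energy at B3LYP-D3/TZVP in the gas phase wherever nothing else is named, with each barrier counted from the separate reactants, each as the data set optimised it on its own. The energies are the RGD1 data set's own, at B3LYP-D3/TZVP; the set assigned each saddle point to its reaction with a trained classifier and reports no path followed from any of them at a DFT level; bond orders and charges are ours, at B3LYP-D3(BJ)/def2-SVP on the data set's geometries. For the heights of the two saddle points, the barrier in electronic energy at B3LYP-D3/TZVP in the gas phase (above the separate reactants, each as the data set optimised it on its own) on channel 1, 56.8 kcal/mol, and that on channel 2, 57.1 kcal/mol, are about the same. For the two products, the reaction energy in electronic energy at B3LYP-D3/TZVP in the gas phase (between the molecules of the two sides, each as the data set optimised it on its own) on channel 1, -10.9 kcal/mol, and that on channel 2, -11.3 kcal/mol, are about the same.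

That leaves the gap and the verdict. For the gap, the barrier in electronic energy at B3LYP-D3/TZVP in the gas phase (above the separate reactants, each as the data set optimised it on its own) of channel 2 and that of channel 1 lie 0.3 kcal/mol apart, which counts as about the same. As to the verdict, channel 1 and channel 2 lie too close to name a winner.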